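Two bonds have to be made in `c1csc([C:1]#[N+:5][O-:3])c1.C/[CH:2]=[CH:9]/C>>C[C@@H:2]1[C:1](c2cccs2)=[N:5][O:3][C@H:9]1C`: C1-C2 and O3-C9. C1 carries the thiophene ring and is joined to N5, which bears O3; C2 and C9 each carry a methyl group. C2-C9 drops to a single bond, and C1-N5, drawn triple in the reactant, stands double in the product. No bond is drawn to break outright. The new bonds join C1, N5, O3, C9 and C2 in a drawn ring of five atoms. As drawn, from left to right, this step is a 1,3-dipolar cycloaddition of a nitrile oxide to an alkene. The transition state likewise has a ring of five reacting atoms. How high does this saddle point stand, and how far does that height move with the kind of energy, the level of theory and the medium?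

Here the level is ωB97M-V/def2-TZVP//B3LYP-D3(BJ)/def2-SVP in the gas phase, energies are told in electronic energy and a barrier is measured from the separated molecules, save where something else is named. For the bare saddle point, the calculation gives a 14.0 kcal/mol barrier above the separated molecules, in electronic energy at ωB97M-V/def2-TZVP//B3LYP-D3(BJ)/def2-SVP in the gas phase.

The first correction is vibrational. Zero-point energy is the vibrational energy that a molecule retains even in its lowest quantum state. With that term included, the step has a 14.7 kcal/mol barrier above the separated molecules, in electronic energy with zero-point energy at ωB97M-V/def2-TZVP//B3LYP-D3(BJ)/def2-SVP in the gas phase. Next on the ladder comes a 14.3 kcal/mol barrier above the separated molecules, in enthalpy at ωB97M-V/def2-TZVP//B3LYP-D3(BJ)/def2-SVP in the gas phase. The free-energy rungs begin with a 25.8 kcal/mol barrier above the separated molecules, in free energy (harmonic, 1 atm) at ωB97M-V/def2-TZVP//B3LYP-D3(BJ)/def2-SVP in the gas phase. A different treatment of the low modes leads to a 27.0 kcal/mol barrier above the separated molecules, in free energy (low modes after Grimme, 1 atm) at ωB97M-V/def2-TZVP//B3LYP-D3(BJ)/def2-SVP in the gas phase. A change of standard state gives a 23.9 kcal/mol barrier above the separated molecules, in free energy (harmonic, 1 M) at ωB97M-V/def2-TZVP//B3LYP-D3(BJ)/def2-SVP in the gas phase, and the other treatment of low modes then gives a 25.1 kcal/mol barrier above the separated molecules, in free energy (low modes after Grimme, 1 M) at ωB97M-V/def2-TZVP//B3LYP-D3(BJ)/def2-SVP in the gas phase.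

What happens when the method changes and the structures stay? Keeping the structures of the saddle point and of the minima on both sides as B3LYP-D3(BJ)/def2-SVP gave them, the barrier in electronic energy above the separated molecules in the gas phase is 9.8 kcal/mol at B3LYP-D3(BJ)/def2-SVP, 16.0 kcal/mol at B3LYP/6-31G(d), 7.8 kcal/mol at B3LYP-D3(BJ)/6-31G(d), 10.4 kcal/mol at PBE0-D3(BJ)/def2-SVP and 14.0 kcal/mol at ωB97M-V/def2-TZVP.

The medium comes last, with one continuum treatment for each of two solvents. For the first solvent, going from the gas phase to the SMD (solvation model based on density) continuum model of acetonitrile at B3LYP-D3(BJ)/def2-SVP, in electronic energy, raises the barrier, counted from the separated molecules, by 1.2 kcal/mol. For the other solvent, going from the gas phase to the SMD (solvation model based on density) continuum model of toluene at B3LYP-D3(BJ)/def2-SVP, in electronic energy, raises the barrier, counted from the separated molecules, by 1.6 kcal/mol.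

The path ends at `C[C@@H]1ON=C(c2cccs2)[C@H]1C`. The step has a reaction energy of -47.3 kcal/mol between the minima at the two ends of the path, in electronic energy at ωB97M-V/def2-TZVP//B3LYP-D3(BJ)/def2-SVP in the gas phase.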